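In `C[C:6]#[N+:4][N-:7]/[C:2](C)=[N:5]/C1OCCO1>>C[c:6]1[n:4][n:7][c:2](C)[n:5]1C1OCCO1`, a methyl group sits on C6 and a second methyl group on C2. N5 carries the carbon that lies between the two oxygens of a dioxolane ring. N4 bears the formal positive charge and N7 the formal negative charge, and these two nitrogens stand between C6 and C2 in the open chain.

What has to change between the two sides? The step drawn here, read from left to right, is a ring closure of an N-imidoyl nitrile imine to a 4H-1,2,4-triazole. One bond forms, C6-N5, and it joins the two ends of the chain C6, N4, N7, C2, N5. Nothing breaks. The new ring has five atoms, and it carries both methyl groups and the dioxolane ring.

The chain itself holds three bonds that matter here: C6-N4 is drawn triple, C2-N5 double and N7-C2 single. All three end up inside the ring. How far have they moved when the new bond is still forming, and what do the two ends of that bond carry?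

The charges are IAO charges and the bond orders are of Wiberg's kind, in the IAO basis, at B3LYP-D3(BJ)/def2-SVP. On the carbon end, the calculation has a charge of 0.09 e on C6 at the reactant end of the path and a charge of 0.16 e on C6 at the transition state. The nitrogen end shows a charge of -0.43 e on N5 at the reactant end of the path and a charge of -0.41 e on N5 at the transition state.

Is the structure between the two sides a true saddle point? It has a single imaginary frequency of 179i cm-1.

How far apart are the two ends at the transition state? The optimised structure has a C6-N5 distance of 2.49 Å at the transition state, and the closed ring has a C6-N5 distance of 1.38 Å at the product end of the path.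

How much of the new bond exists at that point? The same structure has C6-N5 with a bond order of 0.16 at the transition state. C6-N5 stands at 9% of its change in bond order.

And the three bonds of the chain? Here the calculation shows N7-C2 with a bond order of 1.19, C6-N4 with a bond order of 2.30 and C2-N5 with a bond order of 1.65.

Where on the path does this structure lie? The saddle point is early.

How high is the climb to it? Barriers are counted from the reactant at its lowest located minimum; unless something else is named they are given in enthalpy, in the gas phase, at B3LYP-D3(BJ)/def2-TZVP//B3LYP-D3(BJ)/def2-SVP. The calculation gives a barrier in enthalpy above the reactant at its lowest located minimum at B3LYP-D3(BJ)/def2-TZVP//B3LYP-D3(BJ)/def2-SVP in the gas phase that comes to 3.3 kcal/mol.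

Where does the step end, once the ring is closed? The two sides are separated by a reaction energy of -49.1 kcal/mol in enthalpy between the separate, relaxed molecules of the two sides at B3LYP-D3(BJ)/def2-TZVP//B3LYP-D3(BJ)/def2-SVP in the gas phase. With the geometries unchanged, a better level, ωB97M-V/def2-TZVP, gives this step a reaction energy of -57.1 kcal/mol in enthalpy.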